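All four paths start from the same two molecules, the diene `Br[C:3]([CH:2]=[CH2:5])=[CH2:4]` and the imine `C/[N:6]=[CH:1]/c1cc(F)cc(F)c1`. The diene carries a bromine on C3 and has its two methylene ends at C4 and C5. The imine has C1, bearing the difluorophenyl ring, doubly bonded to N6, which bears the methyl group. Every path joins C4 and C5 to C1 and N6, and a six-membered ring closes. In that ring C1-N6 drops to a single bond, C4-C3 drops to a single bond, C2-C5 drops to a single bond, and C3-C2 rises to a double bond.

The fork lies in which end of the diene meets which atom of the imine. The meta orientation is drawn as `Br[C:3]([CH:2]=[CH2:5])=[CH2:4].C/[N:6]=[CH:1]/c1cc(F)cc(F)c1>>C[N:6]1[CH2:5][CH:2]=[C:3](Br)[CH2:4][C@H:1]1c1cc(F)cc(F)c1`: C4-C1 and C5-N6 form. The para orientation is drawn as `Br[C:3]([CH:2]=[CH2:5])=[CH2:4].C/[N:6]=[CH:1]/c1cc(F)cc(F)c1>>C[N:6]1[CH2:4][C:3](Br)=[CH:2][CH2:5][C@H:1]1c1cc(F)cc(F)c1`: C5-C1 and C4-N6 form. Each orientation goes by two names, endo and exo, with the same pair of new bonds, and this gives four paths. In all four the reacting atoms form a ring of six atoms at the transition state. Both para paths are drawn to `C[N:6]1[CH2:4][C:3](Br)=[CH:2][CH2:5][C@H:1]1c1cc(F)cc(F)c1`. The endo meta path is drawn to `C[N:6]1[CH2:5][CH:2]=[C:3](Br)[CH2:4][C@H:1]1c1cc(F)cc(F)c1` and the exo meta path to `C[N:6]1[CH2:5][CH:2]=[C:3](Br)[CH2:4][C@@H:1]1c1cc(F)cc(F)c1`, with the opposite configuration drawn at C1. These two are mirror images, and the hand drawn is arbitrary, since each path gives both enantiomers.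

For what comes next, the charges are IAO charges and the bond orders are of Wiberg's kind, in the IAO basis, at B3LYP-D3(BJ)/def2-SVP. Which of the two new bonds has come further at each transition state? How high is each barrier from the common starting point? Do the orientation and the endo or exo name separate the paths?

Start with the endo meta path: C4-C1 stands at 22% of its change in bond order at the transition state of the endo meta path, while C5-N6 stands at 56% of its change in bond order. The endo para path has the other pair of bonds: C5-C1 stands at 26% of its change in bond order at the transition state of the endo para path, while C4-N6 stands at 53% of its change in bond order. The exo para path forms that same pair: C5-C1 stands at 17% of its change in bond order at the transition state of the exo para path, while C4-N6 stands at 55% of its change in bond order. The exo meta path returns to the meta pair: C4-C1 stands at 19% of its change in bond order at the transition state of the exo meta path, while C5-N6 stands at 53% of its change in bond order.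

Now the energies, for which the level is ωB97M-V/def2-TZVP//B3LYP-D3(BJ)/def2-SVP in the gas phase, the energies are given in electronic energy and a barrier is counted from the separated molecules, unless something else is named. The calculation sets the four paths on one scale, in rising order of the barrier in electronic energy above the separated molecules at ωB97M-V/def2-TZVP//B3LYP-D3(BJ)/def2-SVP in the gas phase: the exo meta path, 20.8 kcal/mol, and the exo para path, 21.6 kcal/mol, about the same; the endo meta path, 22.7 kcal/mol; the endo para path, 25.2 kcal/mol. For the two exo paths, the barrier in electronic energy above the separated molecules at ωB97M-V/def2-TZVP//B3LYP-D3(BJ)/def2-SVP in the gas phase of the exo meta path and that of the exo para path lie 0.8 kcal/mol apart, which counts as about the same. Of this pair, the exo meta path and the exo para path lie too close to name a winner. Turning to the endo meta path, the barrier in electronic energy above the separated molecules at ωB97M-V/def2-TZVP//B3LYP-D3(BJ)/def2-SVP in the gas phase of the exo meta path lies 1.9 kcal/mol below that of the endo meta path. For the endo para path, the barrier in electronic energy above the separated molecules at ωB97M-V/def2-TZVP//B3LYP-D3(BJ)/def2-SVP in the gas phase of the exo meta path lies 4.4 kcal/mol below that of the endo para path. And the energies of the finished rings? Here the computed values run in rising order of the reaction energy in electronic energy between the separate, relaxed molecules of the two sides at ωB97M-V/def2-TZVP//B3LYP-D3(BJ)/def2-SVP in the gas phase: the endo meta path, -33.9 kcal/mol, and the exo meta path, -33.9 kcal/mol, and the endo para path, -33.5 kcal/mol, and the exo para path, -33.5 kcal/mol, about the same.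

Where do the transition states stand along the paths? In the calculation, the transition state is early in all four paths. Which new bond has come further on each path? For the meta pair, C5-N6 is further along than C4-C1 at the transition state of the endo meta path, and C5-N6 is further along than C4-C1 at the transition state of the exo meta path. For the para pair, at the transition state of the endo para path, C4-N6 is further along than C5-C1, and at the transition state of the exo para path, C5-C1 is less advanced than C4-N6.

What charge does N6 carry at each transition state? The endo paths show -0.20 e on N6 at the transition state of the endo meta path and -0.22 e on N6 at the transition state of the endo para path. The exo paths show -0.18 e on N6 at the transition state of the exo para path and -0.18 e on N6 at the transition state of the exo meta path.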